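Notes to self on the isocyanate plus carbonic acid addition. Start from the drawings: `C[N:6]=[C:4]=O` is the one partner and `O[C:1](O)=[O:7]` the other, and they end up as `C[N:6]1[C:4](=O)[O:7][C:1]1(O)O`. In the first molecule N6 carries the methyl group and is double-bonded to C4, which is also double-bonded to its own oxygen. In the second, C1 holds two hydroxyl groups and a double bond to O7.

What has to happen to get the product? N6-C1 forms and C4-O7 forms, two new bonds. C1-O7 drops to a single bond, and N6-C4 drops to a single bond as well. Nothing breaks outright. The product ring as drawn runs N6, C4, O7, C1, so it has four atoms, with the two hydroxyl groups still on C1 and the outer oxygen still double-bonded to C4. At the saddle point the reacting atoms form a ring of four atoms too.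

How high is the climb, if I have only relatives to go by? For that I need a reference set.

The members of the class share this much: N6-C1 and C4-O7 form, and C1-O7 and N6-C4 change their bond order, from two reactant molecules, in the RGD1 data set, computed anew at B3LYP-D3(BJ)/def2-SVP. Nothing else is shared by rule. The numbers of the class are counted over the 34 reactions of this class from the RGD1 data set that we have computed anew, each with a path of our own that joins its two ends.

Bookkeeping before the energies: what follows is electronic energy at ωB97M-V/def2-TZVP on geometries from B3LYP-D3(BJ)/def2-SVP in the gas phase wherever nothing else is named, with each barrier counted from the complex of the two partners.

How good is such a card as a predictor over its own set? The test yields a mean absolute error of 10.0 kcal/mol for the card's own estimate of the barrier in electronic energy (the median of the other members), each member left out in turn. Also worth writing down: for 18% of the members the left-out estimate lies within two kcal/mol of the calculated barrier.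

Now the anchor itself. The set has a median barrier of the class of 41.6 kcal/mol in electronic energy above the complex of the two partners. The spread around it runs between a 10th-percentile barrier of the class of 26.3 kcal/mol and a 90th-percentile barrier of the class of 57.0 kcal/mol.

Where does the card put my case? Here the class card's estimate of 42.1 kcal/mol for the barrier in electronic energy above the complex of the two partners at ωB97M-V/def2-TZVP//B3LYP-D3(BJ)/def2-SVP in the gas phase, made without this reaction, came out 6.0 kcal/mol too high.

The saddle point for this pair itself comes with a barrier of 36.1 kcal/mol in electronic energy above the complex of the two partners at ωB97M-V/def2-TZVP//B3LYP-D3(BJ)/def2-SVP in the gas phase. Going on to the four-ring product, the calculation finds a reaction energy of 9.5 kcal/mol in electronic energy between the minima at the two ends of the path at ωB97M-V/def2-TZVP//B3LYP-D3(BJ)/def2-SVP in the gas phase. On the position along the path, the transition state is central.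

Last, the geometry of the two forming bonds. How long are they at the saddle points of the reference set? At the short end the set shows a 10th-percentile N6-C1 length of 1.54 Å at the transition states of the class and a 10th-percentile C4-O7 length of 1.61 Å. For the nitrogen-carbon contact of my case, the class card's estimate of 1.94 Å for N6-C1 at the transition state, made without this reaction, came out 0.09 Å too short. For the carbon-oxygen contact, the class card's estimate of 1.84 Å for C4-O7 at the transition state, made without this reaction, came out 0.15 Å too long. The optimised saddle point itself has lengths of 2.03 Å for N6-C1 and 1.69 Å for C4-O7 at the transition state.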